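`COC[C:10]#[N+:3][N-:4][C:7]1=[C:8]([CH3:2])CCC1`

The nitrile carbon C10 carries a methoxymethyl group and is joined by a triple bond to N3, which bears the positive charge. N4, with the negative charge, links N3 to C7. C7 stands in a carbon ring and is joined by a double bond to C8, its neighbour in that ring. The ring has five members. C8 carries the methyl carbon C2, and one of the hydrogens on C2 is named H2.

The step as drawn is `COC[C:10]#[N+:3][N-:4][C:7]1=[C:8]([CH3:2])CCC1>>COC/[CH:10]=[N:3]/[N:4]=[C:7]1/CCC[C:8]1=[CH2:2]`.

The step drawn here, read from left to right, is a [1,6] shift of hydrogen from a methyl group, cis to the dipole on the far carbon of the vinyl group, to the nitrile carbon of an N-vinyl nitrile imine, giving an azine.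

This shift is one of two rival steps of this nitrile imine, and this calculation does not show it to beat the other, ring closure to a 4H-pyrazole.

Which bonds change? H2-C10 forms and H2-C2 breaks. C2-C8 rises to a double bond, C7-N4 rises to a double bond, and C8-C7 drops to a single bond. N3-C10 is drawn triple on the left and double on the right.

How high is the saddle point between the two ends? From which starting point is that height counted? How does the number move with the level of theory and with the medium?

Energies are given in electronic energy at ωB97M-V/def2-TZVP//B3LYP-D3(BJ)/def2-SVP in the gas phase and a barrier is counted from the reactant at its lowest located minimum, unless something else is named. For this shift the calculation arrives at a 28.7 kcal/mol barrier at ωB97M-V/def2-TZVP//B3LYP-D3(BJ)/def2-SVP in the gas phase, in electronic energy, above the reactant at its lowest located minimum.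

Does the number change with its zero? A second starting point lies at the path's own end, and from there the step has a 24.5 kcal/mol barrier at ωB97M-V/def2-TZVP//B3LYP-D3(BJ)/def2-SVP in the gas phase, in electronic energy, above the minimum at the reactant end of the path.

What do other levels give? Keeping the structures of the saddle point and of the minima on both sides as B3LYP-D3(BJ)/def2-SVP gave them, the barrier in electronic energy above the reactant at its lowest located minimum in the gas phase is 26.9 kcal/mol at B3LYP-D3(BJ)/def2-SVP, 28.7 kcal/mol at M06-2X/6-31G(d), 28.5 kcal/mol at ωB97X-D/def2-TZVP and 28.7 kcal/mol at ωB97M-V/def2-TZVP.

Taken one at a time, going from B3LYP-D3(BJ)/def2-SVP to M06-2X/6-31G(d)//B3LYP-D3(BJ)/def2-SVP, in electronic energy in the gas phase, raises the barrier, counted from the reactant at its lowest located minimum, by 1.8 kcal/mol. In the same way, going from B3LYP-D3(BJ)/def2-SVP to ωB97X-D/def2-TZVP//B3LYP-D3(BJ)/def2-SVP, in electronic energy in the gas phase, raises the barrier, counted from the reactant at its lowest located minimum, by 1.6 kcal/mol.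

Two solvents remain, each with two continuum models. For the first solvent, going from the gas phase to a conductor-like polarizable continuum model of acetonitrile at B3LYP-D3(BJ)/def2-SVP, in electronic energy, lowers the barrier, counted from the reactant at its lowest located minimum, by 1.1 kcal/mol. With its second model, going from the gas phase to the SMD (solvation model based on density) continuum model of acetonitrile at B3LYP-D3(BJ)/def2-SVP, in electronic energy, moves the barrier, counted from the reactant at its lowest located minimum, by 0.3 kcal/mol: the two values count as about the same. For the other solvent, going from the gas phase to a conductor-like polarizable continuum model of toluene at B3LYP-D3(BJ)/def2-SVP, in electronic energy, moves the barrier, counted from the reactant at its lowest located minimum, by 0.6 kcal/mol: the two values count as about the same. With its second model, going from the gas phase to the SMD (solvation model based on density) continuum model of toluene at B3LYP-D3(BJ)/def2-SVP, in electronic energy, moves the barrier, counted from the reactant at its lowest located minimum, by 0.6 kcal/mol: the two values count as about the same.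

Where does the step lead? The shift has a -21.5 kcal/mol reaction energy at B3LYP-D3(BJ)/def2-SVP in the gas phase, in electronic energy, between the minima at the two ends of the path. It also has a -26.9 kcal/mol reaction energy at ωB97M-V/def2-TZVP//B3LYP-D3(BJ)/def2-SVP in the gas phase, in electronic energy, between the minima at the two ends of the path.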